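Two new bonds have to be made between `C[C:8]1=[N+:5]([O-:2])CCC1` and `CO[C:7]#[C:6]C`: one from C8 and one from O2, each to a carbon of the triple bond, C6 or C7. In the ring partner, C8 carries a methyl group and is double-bonded to N5 in a five-membered ring. O2 is bonded to N5, and the two bear formal charges, negative on O2 and positive on N5. In the other molecule, C7 carries the methoxy group and C6 carries a methyl group.

The fork lies in which carbon goes to which end. On the methoxy-bearing carbon at carbon path, drawn as `C[C:8]1=[N+:5]([O-:2])CCC1.CO[C:7]#[C:6]C>>CO[C:7]1=[C:6](C)[O:2][N:5]2CCC[C@:8]21C`, C8-C7 forms and O2-C6 forms. C7 then holds C8 and the methoxy oxygen, while C6, with its methyl group, holds O2.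

On the methoxy-bearing carbon at oxygen path, drawn as `C[C:8]1=[N+:5]([O-:2])CCC1.CO[C:7]#[C:6]C>>CO[C:7]1=[C:6](C)[C@:8]2(C)CCC[N:5]2[O:2]1`, the pairing is crossed: C8-C6 forms and O2-C7 forms. Here C7 holds both O2 and the methoxy oxygen, and C6 is bonded to C8, which keeps its own methyl group.

Each product has a new five-membered ring made of C6, C7, C8, N5 and O2. In both, C8-N5 drops to a single bond, and C6 and C7 are joined by a double bond. Two questions stay open: what each transition state looks like, and how high each barrier stands.

At each transition state the reacting atoms form a ring of five atoms. How far has each new bond come there? The bond orders are of Wiberg's kind, in the IAO basis, at B3LYP-D3(BJ)/def2-SVP. C8-C7 has covered 34% of the way to its product bond order at the transition state of the methoxy-bearing carbon at carbon path, and O2-C6 has covered 27% of the way to its product bond order.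

Now the rival path. C8-C6 has covered 31% of the way to its product bond order at the transition state of the methoxy-bearing carbon at oxygen path, and O2-C7 has covered 26% of the way to its product bond order.

How do the two saddle points compare as a whole? In the calculation, the two paths are about the same in the mean share of their change in bond order that the two forming bonds have made and the synchronicity, all at the transition state. And where do they stand along their paths? Here the transition state is early in both paths.

Next comes the energy. Both paths begin from the same pair of molecules. Unless the sentence names something else, read every energy as electronic energy at ωB97M-V/def2-TZVP on geometries from B3LYP-D3(BJ)/def2-SVP in the gas phase and every barrier as measured from the separated molecules. How high are the two barriers? The calculation finds that the barrier in electronic energy above the separated molecules at ωB97M-V/def2-TZVP//B3LYP-D3(BJ)/def2-SVP in the gas phase on the methoxy-bearing carbon at carbon path, 13.7 kcal/mol, and that on the methoxy-bearing carbon at oxygen path, 13.4 kcal/mol, are about the same.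

What is the gap between them? Computed directly, the barrier in electronic energy above the separated molecules at ωB97M-V/def2-TZVP//B3LYP-D3(BJ)/def2-SVP in the gas phase of the methoxy-bearing carbon at oxygen path and that of the methoxy-bearing carbon at carbon path lie 0.3 kcal/mol apart, which counts as about the same. On these barriers, the methoxy-bearing carbon at oxygen path and the methoxy-bearing carbon at carbon path lie too close to name a winner.

Do the two products lie at the same energy? For the finished rings, the reaction energy in electronic energy between the separate, relaxed molecules of the two sides at ωB97M-V/def2-TZVP//B3LYP-D3(BJ)/def2-SVP in the gas phase on the methoxy-bearing carbon at oxygen path, -56.3 kcal/mol, is lower than that on the methoxy-bearing carbon at carbon path, -51.8 kcal/mol.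

One question remains: what do the barriers look like at the level used for the geometries? There, the calculation has it that the barrier in electronic energy above the separated molecules at B3LYP-D3(BJ)/def2-SVP in the gas phase on the methoxy-bearing carbon at carbon path, 8.9 kcal/mol, and that on the methoxy-bearing carbon at oxygen path, 8.5 kcal/mol, are about the same.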